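`CCC/[CH:6]=[S+:5]/[O-:2].C[C:7]#[C:3]Br>>CCC[C@@H:6]1[S:5][O:2][C:3](Br)=[C:7]1C`

`CC(C)/[CH:6]=[S+:5]/[O-:2].C[C:7]#[C:3]Br>>CC(C)[C@@H:6]1[S:5][O:2][C:3](Br)=[C:7]1C`

The two reactions shown share their class: either one, taken from left to right as drawn, is a 1,3-dipolar cycloaddition of a sulfine (a thiocarbonyl oxide) to an alkyne.

The single change between the two structures is the group on C6: the propyl member carries a propyl group there, bound through its terminal methylene carbon, and the isopropyl member an isopropyl group, bound through its central carbon. In each member the left-hand side holds two molecules. One is the sulfine, in which C6 is double-bonded to S5 and S5 is bonded to O2, with a formal positive charge on S5 and a formal negative charge on O2. The other is the alkyne, with the triple bond C7-C3, a methyl group on C7 and bromine on C3. The right-hand side of each member is one molecule, with a ring of five atoms: C6, S5, O2, C3 and C7. Two bonds form in each member, C6-C7 and O2-C3. C6-S5 drops to a single bond, C7-C3 is a double bond on the right-hand side, and the formal charges are gone. The changed group stands directly on C6 on both sides of each reaction, on an atom whose bonds change.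

The four numbers rest on the structures optimised in the gas phase; for both members the reaction energy is taken between the separate, relaxed molecules of the two sides, right-hand side less left-hand side; what is compared throughout is the electronic reaction energy at B3LYP-D3(BJ)/def2-SVP; which member has the lower, that is the more negative, reaction energy is said only for differences above 1.0 kcal/mol. In the gas phase the reaction energy of the propyl member is -66.5 kcal/mol and that of the isopropyl member -67.7 kcal/mol: the isopropyl member is lower in reaction energy by 1.2 kcal/mol. The propyl member has a reaction energy of -64.1 kcal/mol in a conductor-like polarizable continuum model of toluene, the isopropyl member one of -65.2 kcal/mol: a difference of 1.1 kcal/mol, and the isopropyl member lies lower. The difference, the isopropyl member's reaction energy less the propyl member's, is what a formal exchange would cost or give: the isopropyl member's reaction forwards together with the propyl member's backwards. The step from the gas phase to the conductor-like model of toluene changes the reaction energy of the propyl member by +2.4 kcal/mol and that of the isopropyl member by +2.5 kcal/mol; the difference reads -1.2 kcal/mol in the gas phase and -1.1 kcal/mol in the conductor-like model of toluene and so changes by 0.1 kcal/mol. For 566 pairs from 461 reactions of the class, a pair's difference changes by a median of 0.3 kcal/mol, against 2.5 kcal/mol for a reaction energy alone, both as sizes; in eight pairs out of ten the change is 0.5 kcal/mol or less; of 435 pairs with a lower member in the gas phase, that member is still the lower in the conductor-like model of toluene in 422, the other one in none, and the call is too close in 13; this pair was itself counted. If the pair is a new one of this class, the difference in the conductor-like model of toluene can be put equal to the one in the gas phase, a rule that is off by 0.5 kcal/mol or less eight times out of ten; the lower member stays the lower in 422 of 435 pairs that can be ranked; single reaction energies are shifted at least twice as much, 2.5 kcal/mol against 0.3 kcal/mol in the median; the 0.5 kcal/mol reflects how the differences scatter, not how accurate the continuum model is. This pair: a change of 0.1 kcal/mol in the difference, within the 0.5 kcal/mol that covers eight pairs in ten; in the gas phase as in the conductor-like model of toluene, the lower reaction energy belongs to the isopropyl member.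

How often such an estimate holds was counted on some computed cases of the class; for further cases it may hold less often.

A basis as small as def2-SVP describes oxidised sulfur poorly. With the geometries unchanged, a better level, ωB97M-V/def2-TZVP, gives gas-phase reaction energies of -55.2 kcal/mol for the propyl member and -55.9 kcal/mol for the isopropyl member.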